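`C[C@@:1](O)([O:12]O)[CH2:8][NH2:2]>>C[C@:1](O)([NH2:2])[CH2:8][O:12]O` and `C[C:5](C(N)(N)C[CH3:4])=[O:7]>>C[C:5]1([OH:7])C(N)(N)C[CH2:4]1` are the first reaction and the second reaction of this discussion. They share no molecule.

What goes into the first reaction is `C[C@:1](O)([CH2:8][NH2:2])[O:12]O`, an open chain of three carbon atoms with four heteroatoms on it. The central carbon C1 bears four different groups: a methyl group, a hydroxyl group, a hydroperoxy group bound through O12, and the methylene carbon C8. C8 in turn carries the primary amino group, whose nitrogen is N2. The peroxide oxygen and the amine nitrogen thus stand on neighbouring carbons, and in the change the two groups trade places. C1-O12 breaks and C8-O12 forms, and with that the hydroperoxy group passes from the central carbon to the methylene carbon. C8-N2 breaks and C1-N2 forms, and the amino group passes the opposite way. Two bonds form and two break. The carbon-carbon link between the two sites is drawn unchanged on both sides, the oxygen-oxygen bond of the hydroperoxy group likewise, and every hydrogen stays on its atom. The reacting atoms C1, N2, C8 and O12 form a ring of four atoms at the transition state. The product `C[C@@](N)(O)COO` has a hydroxyl group and an amino group on one and the same carbon, a pairing that was absent at the start, and its hydroperoxy group now stands on a primary carbon. Reactant and product are isomers. How high is the barrier to such an exchange, and what becomes of the figure from one kind of energy to the next?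

All barriers here stand at ωB97M-V/def2-TZVP on geometries from B3LYP-D3(BJ)/def2-SVP in the gas phase; each barrier is counted from the minimum at the reactant end of the path. The frequencies at B3LYP-D3(BJ)/def2-SVP give the zero-point and thermal terms; the temperature is 298.15 K. For the first reaction, in kcal/mol: 85.4 in electronic energy, 81.8 with zero-point energy, 82.2 as an enthalpy, 81.2 as a free energy (harmonic, 1 atm), 81.3 as a free energy (low modes after Grimme, 1 M).

The second reaction starts from `[CH3:4]CC(N)(N)[C:5](C)=[O:7]`, a methyl ketone. Its carbonyl carbon C5 bears the oxygen O7, a methyl group and a carbon with two amino groups. That carbon also carries an ethyl group, whose terminal carbon is C4; H4 is one of the hydrogens on C4. C4-H4 breaks and O7-H4 forms: the hydrogen passes from the chain terminus to the carbonyl oxygen. C4-C5 forms, and C5-O7 drops to a single bond. Two bonds form and one breaks. At the transition state the reacting atoms C4, C5, O7 and H4 form a ring of four atoms. The product `CC1(O)CCC1(N)N` is a ring of four carbon atoms, with a tertiary hydroxyl group on the carbon next to the one that holds the two amino groups. The carbonyl group is gone; a hydroxyl group and a carbocycle are there in its place. Here too reactant and product are isomers.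

The second reaction's barrier in kcal/mol: electronic energy 86.2; with zero-point energy 82.6; enthalpy 81.9; free energy (harmonic, 1 atm) 83.8; free energy (low modes after Grimme, 1 M) 83.5.

Read off the drawings, the two cases have several things in common. Each is an isomerisation within a small molecule that carries amino nitrogen and oxygen, each passes through a ring of four reacting atoms, and each product holds a hydroxyl group on a carbon that bears no hydrogen. They also part in many respects at once. One keeps its chain open and exchanges two heteroatom groups between neighbouring carbons; the other closes a carbocycle, gives up a carbonyl group and moves a hydrogen. A peroxide is present in the one and absent in the other. On the point that the comparison is arranged around, in the second reaction a hydrogen is among the atoms whose bonds form or break, in the first reaction none is; both start from one molecule and end as one.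

What does zero-point energy do to each barrier? In the calculation, zero-point energy shifts the first reaction's barrier by -3.6 kcal/mol and the second's by -3.6 kcal/mol: the two steps are about the same. What does the passage from enthalpy to free energy do? Going from enthalpy to free energy (harmonic, 1 atm) moves the second reaction's barrier by +1.9 kcal/mol and the first reaction's by -1.0 kcal/mol: the second reaction's step is the higher by 2.9 kcal/mol. How do the two zero-point steps stand among other computed reactions of their respective kinds? The first reaction's zero-point step, -3.6 kcal/mol, lies below the first tenth of the 4,051 computed reactions from one molecule with no hydrogen among the atoms whose bonds form or break: median -1.8 kcal/mol, first and last tenth -3.3 kcal/mol and -0.8 kcal/mol. Turning to the counterpart, among the 2,900 computed reactions from one molecule with a hydrogen among the atoms whose bonds form or break the zero-point step has a median of -3.7 kcal/mol and its first and last tenth at -5.5 kcal/mol and -2.6 kcal/mol: the second reaction's, -3.6 kcal/mol, lies between these two tenths. The final entry of each series also changes the standard state. From 1 atm to 1 M neither free-energy barrier moves: in each reaction one species becomes one saddle point. Which of the two barriers, then, stands above the other? On their order, in electronic energy the two barriers lie within 1.0 kcal/mol of each other; in free energy (low modes after Grimme, 1 M) the second reaction's is the higher by 2.2 kcal/mol. How does this pair sit within the wider body of such pairs? Over the computed pairs, in 81 of 100 pairs of this kind the zero-point step is the lower where a hydrogen is among the atoms whose bonds form or break; in this pair the two steps are about the same.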